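A: The forecaster had the structures, the list of bonds that change, the level, the medium and the question, and it had no number from the calculation. The step it had to read was `CN(C)C(=O)[c:4]1[cH:9]cc[c:3]([O:1][CH2:5][CH:6]=[CH2:2])[cH:10]1>>CN(C)C(=O)[C:4]1=[CH:9]C=C[C:3](=[O:1])[C@@H:10]1[CH2:2][CH:6]=[CH2:5]`.

B: Walk me through the left side. What is bonded to what?

A: Ring carbon C3 carries O1, and O1 carries the allyl chain C5, C6, C2, with its double bond between C6 and C2. C10 is the ring carbon between C3 and C4, and it bears one hydrogen. C4 carries the dimethylamide group.

B: And the right side?

A: C10 now bears the allyl chain through C2, and O1 sits on C3 as a ketone oxygen. The benzene ring is gone from the drawing. C10-C2 forms and O1-C5 breaks. C3-O1 rises to a double bond, and so does C5-C6, while C6-C2 drops to a single bond. In the ring, C10-C3 and C4-C10 drop to single bonds and C9-C4 rises to a double bond.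

The step drawn here, read from left to right, is a Claisen-type [3,3]-sigmatropic rearrangement of an allyl vinyl or allyl aryl ether, sulfide or amine.

B: What did the forecaster make of the barrier?

A: The forecaster reasoned that the benzene ring would be sacrificed along the way, and that this would push the barrier up. The forecaster argued that the amide next to C10 would add to it somewhat. A boat arrangement should also lie above a chair.

B: And the two bonds that change outright?

A: O1-C5 should be stretched yet still present at the transition state, and C10-C2 should still be long. The forecaster reasoned that both would stand midway between their end values. With part of the ring's stabilisation kept, the transition state should be central.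

B: Now the calculation. Is there a proper saddle point?

A: The optimised structure has a single imaginary frequency of 333i cm-1. Its ring holds six atoms, O1, C3, C10, C2, C6 and C5, and it is a boat: they lie roughly as in the boat form of cyclohexane, not as in its chair form.

B: How high is it?

A: What follows is free energy (harmonic, 1 M) at PBE0-D3(BJ)/def2-TZVP on geometries from B3LYP-D3(BJ)/def2-SVP in the gas phase, with each barrier counted from the minimum at the reactant end of the path, wherever nothing else is named. The calculation gives a 36.8 kcal/mol barrier above the minimum at the reactant end of the path, in free energy (harmonic, 1 M) at PBE0-D3(BJ)/def2-TZVP//B3LYP-D3(BJ)/def2-SVP in the gas phase. The blind forecast of 38.0 kcal/mol for the barrier in free energy (harmonic, 1 M) above the minimum at the reactant end of the path at PBE0-D3(BJ)/def2-TZVP//B3LYP-D3(BJ)/def2-SVP in the gas phase turned out 1.2 kcal/mol too high, which counts as a hit.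

B: And the far end of the step?

A: Next comes a 10.7 kcal/mol reaction energy between the minima at the two ends of the path, in free energy (harmonic, 1 M) at PBE0-D3(BJ)/def2-TZVP//B3LYP-D3(BJ)/def2-SVP in the gas phase.

B: What does the transition state look like, then?

A: The charges are IAO charges and the bond orders are of Wiberg's kind, in the IAO basis, at B3LYP-D3(BJ)/def2-SVP. The computed structure has a bond order of 0.33 for C10-C2 at the transition state beside a bond order of 0.24 for O1-C5. C10-C2 has made 36% of its change in bond order, and O1-C5 has made 74% of its change in bond order. Against the guess that both would stand midway, C10-C2 falls short of that point in bond order and O1-C5 lies beyond it. On average the two forming and breaking bonds stand at 55% of their change in bond order. The blind forecast that the transition state would be central holds: the transition state is central. The path runs in one stage, and along the path O1-C5 changes before C10-C2. The calculation assigns a synchronicity of 0.66 at the transition state.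

B: What of the bonds around the ring?

A: The ketone bond-to-be shows a bond order of 1.47 for C3-O1 at the transition state. In the allyl chain there is a bond order of 1.54 for C5-C6 beside a bond order of 1.42 for C6-C2. The ring itself has a bond order of 1.18 for C10-C3, a bond order of 1.25 for C4-C10 and a bond order of 1.51 for C9-C4.

B: Where does the charge sit on the oxygen?

A: Beside a charge of -0.33 e on O1 at the reactant end of the path, the calculation has a charge of -0.46 e on O1 at the transition state.

B: That leaves the two distances. Take the new bond.

A: Against C10-C2 at 1.58 Å at the product end of the path, the optimised structure has C10-C2 at 2.26 Å at the transition state. The forecast of 2.30 Å for C10-C2 turned out 0.04 Å too long, which counts as a hit.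

B: And the ether bond?

A: Beside O1-C5 at 1.42 Å at the reactant end of the path, the calculation has O1-C5 at 2.22 Å at the transition state. The forecast of 2.05 Å for O1-C5 turned out 0.17 Å too short.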